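`CCO[C:4]1=[CH:8][CH:1]=[CH:5][C@@H:3]1[SiH:9](C)C`

A dimethylsilyl group sits on C3 of the ring in `CCO[C:4]1=[CH:8][CH:1]=[CH:5][C@@H:3]1[SiH:9](C)C`, and an ethoxy group sits on C4, a ring neighbour of C3. The ring has five carbon atoms, joined in the sequence C3, C4, C8, C1, C5 and back to C3. C3 carries the silicon atom Si9 and one hydrogen, and Si9 carries two methyl groups and one hydrogen. C4 carries the oxygen of the ethoxy group and stands in a double bond to C8, while C1 and C5 share the other double bond of the ring. C8, C1 and C5 each carry one hydrogen. The product is `CCO[C:4]1=[CH:3][C@@H:5]([SiH:9](C)C)[CH:1]=[CH:8]1`, an isomer of the reactant. The step drawn here, read from left to right, is a [1,5]-sigmatropic shift of a silyl group around a cyclopentadiene ring.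

Reading the two drawings atom by atom shows which ring carbon holds the silicon atom on each side. The Si9-C3 bond breaks and the Si9-C5 bond forms, and C3 and C5 are direct neighbours in the ring. One bond to silicon is made and one is lost in this step. Around the ring, C3-C4 rises to a double bond and C1-C8 rises to a double bond, while C5-C1 drops to a single bond and C8-C4 drops to a single bond. In the product, C3 carries one hydrogen and stands in a double bond to C4, which still bears the ethoxy group. C5 carries Si9 and one hydrogen, and its ring neighbours are C3 and C1. Each drawn structure has one stereocentre, at C3 in the reactant and at C5 in the product. The two methyl groups and the hydrogen on Si9 appear on silicon in both drawings. The ethoxy group sits next to C3, the carbon from which silicon departs, and two ring bonds by way of C3 from C5, the carbon that receives silicon.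

At B3LYP-D3(BJ)/def2-SVP in the gas phase: electronic energies, counted from the minimum at the reactant end of the path; a bond's progress is the share made of its change in Wiberg bond order between the path's two ends. The barrier comes to 17.7 kcal/mol, the reaction energy to +3.4 kcal/mol. The saddle point has Si9-C5 at 2.15 Å (bond order 0.42) and Si9-C3 at 2.17 Å (bond order 0.39). On the mean the two forming and breaking bonds have come 53% of their way at the saddle point; the 152 steps of its class computed alike show a median of 51%, eight of ten between 49% and 54%: this step lies at the upper edge of that span. These steps split at their median reaction energy, +1.4 kcal/mol: the half with the lower reaction energies has its saddle points at a median of 50%, the other half at 52%: in this class the bonds have come less far at the saddle points of the steps with the lower reaction energies; this step is of the half with the higher reaction energies. Three classes, computed alike and ordered by their median reaction energies, each with that median and, behind it, the median of how far the bonds have come at its saddle points: 67 steps of the kind an allylboration of an aldehyde: -36.4 kcal/mol, 38%; 415 steps of the kind a 1,3-dipolar cycloaddition of a nitrone to an alkene: -20.9 kcal/mol, 39%; this step's own class, 152 steps: +1.4 kcal/mol, 51%.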